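Which bonds change when the two molecules below combine, and what barrier belongs to that step?

In `C[C:4]#[N+:2][CH2-:1]` a methyl group sits on C4, and C4 is joined by a triple bond to N2, which carries the formal positive charge. N2 also holds C1, a methylene end with the formal negative charge and nothing beyond its two hydrogens. In `CS[CH:8]=[CH2:5]` a methylsulfanyl group sits on C8, and its sulfur is bonded directly to that alkene carbon. C8 keeps one hydrogen, while the other alkene carbon, C5, is a bare methylene end with two hydrogens. The reaction as drawn is `C[C:4]#[N+:2][CH2-:1].CS[CH:8]=[CH2:5]>>CS[C@@H:8]1[CH2:1][N:2]=[C:4](C)[CH2:5]1`. As drawn, from left to right, this step is a 1,3-dipolar cycloaddition of a nitrile ylide to an alkene.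

The reacting ends are C1 and C4 of the ylide, with N2 between them, and C5 and C8 of the alkene. C4-C5 forms as a new bond, joining the methyl-bearing carbon of the ylide to the methylene end of the alkene. C1-C8 is the other new bond, joining the methylene end of the ylide to the sulfur-bearing carbon. C5-C8 drops to a single bond. The product `CS[C@@H:8]1[CH2:1][N:2]=[C:4](C)[CH2:5]1` is a five-membered ring of C1, N2, C4, C5 and C8. It carries no formal charges. N2 and C4 share a double bond in the ring, C4 keeps its methyl group, and C8 bears the sulfur and one hydrogen as a stereocentre drawn with one configuration.

Counted from the separated molecules: electronic energies, gas phase, geometries from B3LYP-D3(BJ)/def2-SVP throughout. At B3LYP-D3(BJ)/def2-SVP this step's barrier is 5.8 kcal/mol, at B3LYP-D3(BJ)/def2-TZVP 7.6 kcal/mol: a move by +1.8 kcal/mol. Over 104 steps of the class, computed alike, that change has a median of +1.8 kcal/mol; its middle eight tenths run from +1.4 kcal/mol to +2.2 kcal/mol: this step lies inside that span. What to allow for on a next step of this class computed alike: 0.4 kcal/mol around the barrier at B3LYP-D3(BJ)/def2-SVP with the class's median added, as in eight of ten or more of these steps. On this step itself 5.8 kcal/mol with the median added gives 7.6 kcal/mol, 0.0 kcal/mol from the 7.6 kcal/mol at B3LYP-D3(BJ)/def2-TZVP: within that allowance; taken as it is, the barrier at B3LYP-D3(BJ)/def2-SVP misses that at B3LYP-D3(BJ)/def2-TZVP by 1.8 kcal/mol; this step is one of the 104 steps counted.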